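`C/[N:7]=[C:1](\C1CCCC1)[N:9]=[N+:6]=[N-:3]>>C[n:7]1[c:1](C2CCCC2)[n:9][n:6][n:3]1`

`C/[N:7]=[C:1](\c1cccc([N+](=O)[O-])c1)[N:9]=[N+:6]=[N-:3]>>C[n:7]1[c:1](-c2cccc([N+](=O)[O-])c2)[n:9][n:6][n:3]1`

The two reactions shown share their class: either one, taken from left to right as drawn, is an azide-tetrazole ring closure.

The cyclopentyl member and the 3-nitrophenyl member have the same reacting core. On the left-hand side of each stands an open chain: a methyl group on N7, a double bond from N7 to C1, and on C1 the azide chain, attached through N9, with N6 in the middle and N3 at its end. On the right-hand side of each stands a tetrazole, a five-membered ring made of C1 and the four nitrogens N7, N9, N6 and N3, with the methyl group on N7.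

Note for later: one bond is new, N7-N3, and it closes the ring. As drawn, no bond breaks. With the ring written in localised bonds, N7-C1 and N9-N6 each drop to a single bond and C1-N9 rises to a double bond. The positive formal charge on N6 and the negative one on N3 are gone on the right-hand side.

The one thing changed is the group on C1. In the cyclopentyl member it is a saturated ring of five carbons, bonded to C1 through one of them. In the 3-nitrophenyl member it is a benzene ring, bonded to C1 through one ring carbon, with the nitro group two positions round from that carbon. On both sides of each reaction the group stands directly on C1, an atom whose bonds change, and on the right-hand side C1 is the ring carbon between N7 and N9. The nitro group lies further off.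

For both members the reaction energy is taken between the reactant and the product, each at its lowest located minimum, right-hand side less left-hand side; at neither level is a structure relaxed again: reactants and products stand as optimised at B3LYP-D3(BJ)/def2-SVP; only the level changes; the reaction energies stay electronic and in the gas phase; lower means more negative or less positive, and a lower member is named only where the two differ by more than 1.0 kcal/mol.

At B3LYP/def2-SVP the reaction energy of the cyclopentyl member is -16.5 kcal/mol and that of the 3-nitrophenyl member -17.8 kcal/mol; the two differ by 1.3 kcal/mol, with the 3-nitrophenyl member the lower.

The cyclopentyl member's reaction energy at B3LYP-D3(BJ)/def2-SVP amounts to -17.3 kcal/mol, the 3-nitrophenyl member's to -18.1 kcal/mol; with a difference of 0.8 kcal/mol no lower member is named.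

Run the 3-nitrophenyl member's reaction forwards and the cyclopentyl member's backwards, on paper: the energy of that exchange is the 3-nitrophenyl member's reaction energy less the cyclopentyl member's.

From B3LYP/def2-SVP to B3LYP-D3(BJ)/def2-SVP, -0.8 kcal/mol is the shift of the cyclopentyl member's reaction energy and -0.3 kcal/mol that of the 3-nitrophenyl member's; the difference was -1.3 kcal/mol and becomes -0.8 kcal/mol: a change of 0.5 kcal/mol.

For 447 counted pairs from 391 reactions of the class, this change of level shifts a reaction energy by 0.7 kcal/mol and the difference within a pair by 0.1 kcal/mol, median sizes; in eight pairs out of ten the difference changes by at most 0.1 kcal/mol; a lower member is named at B3LYP/def2-SVP in 166 pairs; at B3LYP-D3(BJ)/def2-SVP that member stays lower in 159, gives way in none, and the call is too close in 7; the pairs counted for the class include this pair.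

Given a further pair from this class, the difference at B3LYP/def2-SVP serves as the estimate at B3LYP-D3(BJ)/def2-SVP, to within 0.1 kcal/mol eight times out of ten; in 159 of the 166 ranked pairs the lower member stays the same; a difference changes by 0.1 kcal/mol in the median, a reaction energy on its own shifts by 0.7 kcal/mol: at least twice as much; whether either level is right in itself, these counts do not say.

The rule, applied to this pair, misses by 0.5 kcal/mol, outside the 0.1 kcal/mol allowed; the ranking that can be given at B3LYP/def2-SVP, with the 3-nitrophenyl member lower, is too close to call at B3LYP-D3(BJ)/def2-SVP.

How often such an estimate holds was counted on some computed cases of the class; for further cases it may hold less often.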